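Notes to self on `O=[C:5]1C[CH:7]=[C:4](O)[CH:9]1O>>O=[C:5]1C[CH:7]1/[C:4](O)=[CH:9]/O`, forecast against calculation.

On seeing the structures, the forecaster thought of an acyl carbon that wanders across a three-carbon allylic unit. Read off the drawing, that is what happens. C5 is the carbonyl carbon of the five-membered ring in `O=[C:5]1C[CH:7]=[C:4](O)[CH:9]1O`. On one side it is bonded to C9, which carries a hydroxyl group, and on the other side to a methylene that leads on to C7. C7 and C4 share the ring's double bond, and C4 carries the second hydroxyl group. In the step C9-C5 breaks and C5-C7 forms. C4-C7 drops to a single bond and C9-C4 rises to a double bond. What is left in `O=[C:5]1C[CH:7]1/[C:4](O)=[CH:9]/O` is a three-membered ring made of C5, the methylene and C7, with a side chain on C7 in which C4 and C9 each keep their hydroxyl group.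

Now the reasoning of the forecast. The forecaster judged the starting ring to be relaxed and the small ring with its carbonyl group to be costly. It reasoned that the step should therefore run strongly toward higher energy. The forecaster argued that a step of that kind should be late. It expected a geometry that would already lean toward the product. The forecaster pictured a shift of this sort as electronically disfavoured and expected C5 to hang between its old and its new partner. The two hydroxyl groups might help at C9 and C4, it thought, but they should not take away the basic cost. From this the forecaster expected a high barrier. For the geometry it expected the new C5-C7 contact to be rather short already and the old C9-C5 bond to be clearly stretched.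

On to the calculation, geometry before energy. The reacting atoms C5, C7, C4 and C9 form a ring of four atoms at the saddle point. For reference, the optimised end points have C9-C5 measuring 1.54 Å at the reactant end of the path and C5-C7 measuring 1.48 Å at the product end of the path. At the saddle point the optimised structure has C5-C7 measuring 1.80 Å at the transition state. The forecast of 2.05 Å for C5-C7 came out 0.25 Å too long. The other bond of the pair comes out as C9-C5 measuring 2.36 Å. For this one, the forecast of 2.25 Å for C9-C5 came out 0.11 Å too short, which counts as a hit.

How far have the bonds come? A convention to note before anything else: the charges are IAO charges and the bond orders are of Wiberg's kind, in the IAO basis, at B3LYP-D3(BJ)/def2-SVP. In these terms C5-C7 stands at 53% of its change in bond order at the transition state, and C9-C5 stands at 77% of its change in bond order. The two bonds of the allylic part show a bond order of 1.36 for C9-C4 and a bond order of 1.17 for C4-C7. As a single figure for the pair, on average the two forming and breaking bonds stand at 65% of their change in bond order. Also worth keeping: along the path the bonds change in one stage, and the calculation assigns a synchronicity of 0.81 at the transition state. On the position of the saddle point along the path, the blind forecast that the transition state would be late holds: the transition state is late.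

Charges, quickly, each beside its value in the starting ring. C7 carries -0.26 e on C7 at the reactant end of the path and -0.30 e on C7 at the transition state. C5 carries 0.38 e on C5 at the reactant end of the path and 0.37 e on C5 at the transition state.

Energies come at the end of these notes, and the convention is this: energies are given in electronic energy at ωB97M-V/def2-TZVP//B3LYP-D3(BJ)/def2-SVP in the gas phase, unless something else is named, and a barrier is counted from the minimum at the reactant end of the path. The two ends of the path are separated by a 37.5 kcal/mol reaction energy in electronic energy between the minima at the two ends of the path at ωB97M-V/def2-TZVP//B3LYP-D3(BJ)/def2-SVP in the gas phase. The climb was checked with three functionals on the same geometries. The geometry's own level yields a barrier of 61.8 kcal/mol in electronic energy above the minimum at the reactant end of the path at B3LYP-D3(BJ)/def2-SVP in the gas phase. A second functional returns a barrier of 63.0 kcal/mol in electronic energy above the minimum at the reactant end of the path at M06-2X/def2-TZVP//B3LYP-D3(BJ)/def2-SVP in the gas phase. The reference value for these notes is a barrier of 65.9 kcal/mol in electronic energy above the minimum at the reactant end of the path at ωB97M-V/def2-TZVP//B3LYP-D3(BJ)/def2-SVP in the gas phase. Set against that number, the blind forecast of 58.0 kcal/mol for the barrier in electronic energy above the minimum at the reactant end of the path at ωB97M-V/def2-TZVP//B3LYP-D3(BJ)/def2-SVP in the gas phase came out 7.9 kcal/mol too low.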